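Look at the reaction, `C[c:8]1[n:7][n:2][n:6](-c2cccc(-c3ccccn3)c2)[n:4]1>>C[C:8]#[N+:4][N-:6]c1cccc(-c2ccccn2)c1.[N:7]#[N:2]`, and name the bonds that have to be broken: C8-N7 and N6-N2. The step drawn here, read from left to right, is a loss of dinitrogen from a 2-substituted tetrazole to a nitrile imine.

What do you have on the left? You have a five-membered ring of one carbon and four nitrogen atoms, and it carries no formal charges. How are its atoms linked? C8 is bonded to N7 and to N4, N7 to N2, N2 to N6, and N6 to N4, which closes the ring.

What sits at the reacting atoms? C8 carries a methyl group. N6 carries a phenyl ring, and that phenyl ring bears, meta to N6, a pyridine ring joined through the carbon next to the pyridine nitrogen. N7, N2 and N4 carry no substituent.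

Now look at the right, where you find two separate molecules. One is dinitrogen, made of N7 and N2 alone, and the drawing gives N2-N7 as a triple bond. The other is an open chain: the methyl group on C8, then N4, then N6, which ends the chain with its phenyl ring.

What is new in the chain? C8-N4 is drawn as a triple bond. N4 has a formal positive charge, and N6 has a formal negative charge.

Electronic energies in the gas phase are used throughout; the geometries come from B3LYP-D3(BJ)/def2-SVP and stay the same at both levels; a reaction energy is the difference between the separate, relaxed molecules of the two sides. This step's reaction energy reads 17.9 kcal/mol at B3LYP/def2-SVP and 21.6 kcal/mol at B3LYP-D3(BJ)/def2-SVP: a shift of +3.7 kcal/mol. Among the 274 steps counted for this class, the median shift is +3.6 kcal/mol and eight of ten fall between +2.9 kcal/mol and +4.3 kcal/mol; this step is among those counted and lies inside that span. As to a further step of the class, add 3.6 kcal/mol to its reaction energy at B3LYP/def2-SVP to estimate the one at B3LYP-D3(BJ)/def2-SVP, usually to within 0.7 kcal/mol, that span's farthest reach from its median; the margin tells how well the one level can stand in for the other in this class, not how accurate either is. Worked on this step, 17.9 kcal/mol plus 3.6 kcal/mol makes 21.5 kcal/mol; at B3LYP-D3(BJ)/def2-SVP the calculation gives 21.6 kcal/mol, a gap of 0.1 kcal/mol, inside the margin.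

How often such an estimate holds was counted on some computed cases of the class; for further cases it may hold less often.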